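As drawn, the reaction `COC(=O)[C:4](C#N)=[N+:8]=[N-:6].FC(F)(F)[C:1]#[CH:3]>>COC(=O)[C@:4]1(C#N)[N:8]=[N:6][C:1](C(F)(F)F)=[CH:3]1` places a methyl ester group and a cyano group on the diazo carbon C4 and a trifluoromethyl group on the alkyne carbon C1, while the other alkyne carbon, C3, carries one hydrogen. As drawn, from left to right, this step is a 1,3-dipolar cycloaddition of a diazo compound to an alkyne. The diazo compound offers a chain of three reacting atoms: C4 is doubly bonded to N8, N8 is doubly bonded to the terminal nitrogen N6, and the formal charges stand as plus on N8 and minus on N6. C4 bears no hydrogen, so both of its remaining bonds go to carbon: one to the carbonyl carbon of the ester group, one to the carbon of the cyano group. The alkyne is terminal, with C1 and C3 joined by a triple bond and the three fluorines all on the one carbon attached to C1. Each partner thus has two distinct ends, and the pairing drawn is a specific one. The bond C4-C3 forms between the diazo carbon and the hydrogen-bearing alkyne carbon, and the bond N6-C1 forms between the terminal nitrogen and the alkyne carbon that bears the trifluoromethyl group. C4-N8 drops to a single bond, and C3-C1, a triple bond in the alkyne, is a double bond in the product. N8-N6 is drawn double on both sides of the arrow. New in the product is a neutral five-membered ring of C4, N8, N6, C1 and C3; C4 now has four single bonds, to the ester group, the cyano group, N8 and C3, and is drawn with a defined configuration, and the ring's carbon-carbon double bond carries the trifluoromethyl group at C1 and the hydrogen at C3. Geometries from B3LYP-D3(BJ)/def2-SVP; on them electronic energies in the gas phase, barriers from the separated molecules. -6.8 kcal/mol: by so much this step's barrier moves from B3LYP/def2-SVP, 21.5 kcal/mol, to B3LYP-D3(BJ)/def2-SVP, 14.7 kcal/mol. Its class, 226 steps computed alike, has a median of -7.9 kcal/mol for that change, with eight of ten from -9.7 kcal/mol to -6.2 kcal/mol: this step lies inside that span. For a next step of this class computed alike: add the class's median to the barrier at B3LYP/def2-SVP and allow for 1.8 kcal/mol: so near the sum came to the barrier at B3LYP-D3(BJ)/def2-SVP in eight of ten or more of these steps. This step's own sum, 13.6 kcal/mol, misses its barrier at B3LYP-D3(BJ)/def2-SVP by 1.1 kcal/mol: within the allowance.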